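On seeing the two reactants, the forecaster thought of a group transfer around a ring of reacting atoms. Let us put the structures on the board before we retell the reasoning. We have `CO[CH:6]=[CH2:4]` and `[OH:3][CH2:2][CH3:1]` on one side, `[O:3]=[CH2:2]` and `CO[CH:6]([CH3:4])[CH3:1]` on the other. As drawn, H3-C4 forms and C1-C6 forms. O3-H3 breaks and C2-C1 breaks. C2-O3 rises to a double bond, and C6-C4 drops to a single bond. The methoxy group sits on C6, and C4 is the methylene end of the alkene.

Now the reasoning. The forecaster reasoned that the group handed over to C6 is a saturated methyl carbon. It reasoned that this carbon would have to be bound to two carbon neighbours at once. Such a transfer was expected to cost much more than the transfer of a hydrogen. The forecaster thought that putting the hydrogen on C4 would place positive charge on C6, where the methoxy oxygen should steady it. The forecaster judged that a neutral alcohol would be a poor acid without a medium around it, so the help was expected to be limited. From these two thoughts the forecaster concluded that the barrier should be very high. For the geometry, the forecaster expected the hydrogen to be largely handed over to C4, so that the bond from O3 to H3 should be clearly stretched. The forecaster pictured the methyl group between its two carbon neighbours, with the bond from C2 to C1 expected to be strongly elongated. The forecaster expected the energy change of the whole reaction to be small. With both breaking bonds stretched but neither thought to be gone, the forecaster concluded that the transition state should be central.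

The energies are electronic energies at B3LYP-D3/TZVP in the gas phase, each side as the set optimised it, each molecule on its own: the energies and the saddle point come from the RGD1 data set, which assigned the saddle point to this reaction with a trained classifier and reports no path followed from it at a DFT level. Ours are the bond orders (Wiberg, IAO basis) and the IAO charges, at B3LYP-D3(BJ)/def2-SVP on the set's geometries.

We begin with the geometry, and with the hydrogen. The optimised saddle point has O3-H3 at 1.75 Å at the transition state, and the forecast of 1.40 Å for O3-H3 was 0.35 Å too short. Its new partner is C4, and we find H3-C4 at 1.13 Å. Next we look at the methyl carbon and the bond that ties it to C2. Here the structure shows C2-C1 at 2.01 Å; the forecast of 2.10 Å for C2-C1 was 0.09 Å too long, which counts as a hit. On the other side of the methyl carbon stands C1-C6 at 2.45 Å.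

The bond orders speak to the same four bonds. For the two bonds to the hydrogen: O3-H3 has made 86% of its change in bond order, and H3-C4 has made 82% of its change in bond order. For the two bonds to the methyl carbon: C2-C1 has made 47% of its change in bond order, and C1-C6 has made 31% of its change in bond order. Setting the hydrogen side against the methyl side, at the transition state, O3-H3 is further along than C2-C1, and at the transition state, H3-C4 is further along than C1-C6. The two bonds that only change their order come out as C2-O3 with a bond order of 1.49 at the transition state and C6-C4 with a bond order of 1.14. Over all four, on average the four forming and breaking bonds stand at 61% of their change in bond order. As to where the saddle point lies between the two sides, the blind forecast that the transition state would be central does not hold: this is a late transition state.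

That leaves the energies. For the balance of the two sides the calculation gives a reaction energy of -3.9 kcal/mol. For the back reaction we read a reverse barrier of 78.0 kcal/mol above the separate products. In the forward direction we have a barrier of 74.1 kcal/mol above the separate reactants, and the blind forecast of 88.0 kcal/mol for the barrier was 13.9 kcal/mol too high. A second calculation, at the more reliable ωB97M-V/def2-TZVP//B3LYP-D3(BJ)/def2-SVP and with each molecule at its lowest located minimum, gives this step a forward barrier of 81.4 kcal/mol.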